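Two bonds have to be made in `CCC[C:1]#[N+:7][S-:2].FC(F)[C:9]#[CH:4]>>CCC[c:1]1[n:7][s:2][c:9](C(F)F)[cH:4]1`: C1-C4 and S2-C9. None has to be broken outright. C1-N7 and C4-C9 stay in place as bonds, each drawn triple on the left and sitting in a ring on the right.

The step drawn here, read from left to right, is a 1,3-dipolar cycloaddition of a nitrile sulfide to an alkyne.

I read the left side atom by atom. In `CCC[C:1]#[N+:7][S-:2]` a propyl group sits on C1. C1 is triply bonded to N7. N7 carries the formal plus charge. S2 stands at the end of the chain and carries the formal minus charge. In `[CH:4]#[C:9]C(F)F` C4 carries a hydrogen and C9 carries a difluoromethyl group.

Now the right side. `CCC[c:1]1[cH:4][c:9](C(F)F)[s:2][n:7]1` holds a five-membered ring. I walk it by labels: C1, N7, S2, C9, C4, and back to C1. The drawn structure has no formal charges left. The propyl group is still on C1, the difluoromethyl group is still on C9, and the hydrogen is still on C4. N7 stands between C1 and S2 and takes no new bond. I check the atoms. Nothing leaves, and two molecules become one.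

That settles what changes. Three things stay open. Where along the path does the transition state lie? How high is the climb? And do C1-C4 and S2-C9 change together, or one after the other?

I fix the conventions now. Energies are given in electronic energy at B3LYP-D3(BJ)/def2-SVP in the gas phase, unless something else is named, and a barrier is counted from the complex of the two partners. For the bonds, the charges are IAO charges and the bond orders are of Wiberg's kind, in the IAO basis.

I take the position of the saddle point. The transition state lies at 22% of the stretch of the path in which the bonds change. Judged by how far the bond changes have come, the transition state is early.

Next I look at the two new contacts at that point, one at each side of the ring to be. At 22% of the stretch of the path in which the bonds change the electronic energy at B3LYP-D3(BJ)/def2-SVP in the gas phase is 12.9 kcal/mol above the complex of the two partners, with C1-C4 at 2.31 Å (bond order 0.22), S2-C9 at 2.76 Å (0.20).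

Now the height of the climb. The calculation puts the step at a barrier in electronic energy above the complex of the two partners at B3LYP-D3(BJ)/def2-SVP in the gas phase that comes to 12.9 kcal/mol. Beside it stands a barrier in electronic energy above the complex of the two partners at ωB97M-V/def2-TZVP//B3LYP-D3(BJ)/def2-SVP in the gas phase that comes to 15.2 kcal/mol.

On to the remaining question. I compare the two new bonds at the saddle point. At the transition state, C1-C4 and S2-C9 are about equally far along. Then I follow each of them along the path. C1-C4 reaches half of its change at 44% of the stretch of the path in which the bonds change, and S2-C9 reaches half of its change at 50% of that stretch. Along the path the bonds change in one stage.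

I go on along the path, past the saddle point, and look once more at the two bonds of the ring. At 99% of the stretch of the path in which the bonds change the electronic energy at B3LYP-D3(BJ)/def2-SVP in the gas phase is 61.5 kcal/mol below the complex of the two partners, with C1-C4 at 1.46 Å (bond order 1.19), S2-C9 at 1.86 Å (1.09). At 99% of that stretch the path is not yet at its end: the energy there lies 12.8 kcal/mol above the minimum at the product end of the path. The calculation finds a reaction energy of -74.3 kcal/mol in electronic energy between the minima at the two ends of the path at B3LYP-D3(BJ)/def2-SVP in the gas phase.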